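Which bonds change in the step `FC(F)[C:1]#[N+:8][S-:4].C[C:2](c1cccnc1)=[CH2:9]>>C[C@:2]1(c2cccnc2)[S:4][N:8]=[C:1](C(F)F)[CH2:9]1`, and what barrier does the calculation give for it? C1 carries a difluoromethyl group, C2 carries a methyl group and a pyridine ring, and C9 is a methylene end with two hydrogens. The step drawn here, read from left to right, is a 1,3-dipolar cycloaddition of a nitrile sulfide to an alkene. In the nitrile sulfide the chain runs from C1 through N8 to S4. C1 and N8 are joined by a triple bond, N8 bears a formal positive charge, and S4, at the end of the chain, bears a formal negative charge. The alkene has its double bond between C2 and C9. The pyridine ring has six ring atoms, one of them nitrogen, and it is attached to C2 through a ring carbon separated from that nitrogen by one carbon atom. The two ends of the chain meet the two ends of the alkene. C1 bonds to the methylene end, and C1-C9 forms as a new bond. S4 bonds to the carbon that bears the methyl group and the pyridine ring, and S4-C2 forms as a new bond. In the same step C1-N8 drops to a double bond and C9-C2 drops to a single bond. Two bonds form and no bond breaks. The nitrogen-sulfur bond is drawn single on both sides. The product holds a new five-membered ring with one sulfur, one nitrogen and three carbons, and both formal charges are gone. In it C2 bears the methyl group, the pyridine ring, S4 and C9, and it is a stereocentre as drawn, while C1 bears the difluoromethyl group and its double bond to N8. The geometries come from B3LYP-D3(BJ)/def2-SVP; the barriers, electronic energies in the gas phase, count from the complex of the two partners. A complex of the two molecules lies 8.9 kcal/mol below them at B3LYP-D3(BJ)/def2-SVP, and the saddle point 2.6 kcal/mol below them: counted from the separated molecules the barrier would be negative, so the barriers here count from the complex. The depth of the complex is no sharp number here: in a double-zeta basis close partners borrow each other's basis functions, and that lowers both the complex and the transition state by a few kcal/mol against the separated molecules. Between B3LYP-D3(BJ)/def2-SVP and ωB97M-V/def2-TZVP this step's barrier moves by +4.2 kcal/mol: from 6.3 kcal/mol to 10.5 kcal/mol. Over 667 steps of the class, computed alike, that change has a median of +2.8 kcal/mol; its middle eight tenths run from +1.7 kcal/mol to +4.0 kcal/mol: this step lies over the upper end of that span. The barrier at B3LYP-D3(BJ)/def2-SVP with the class's median added came within 1.2 kcal/mol of the barrier at ωB97M-V/def2-TZVP in eight of ten or more of these steps: allow for as much on a next step of the class. This step's own sum, 9.1 kcal/mol, misses its barrier at ωB97M-V/def2-TZVP by 1.4 kcal/mol: more than the allowance; without the median added the miss is 4.2 kcal/mol; this step is itself among the 667 steps counted.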